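`[H]/[N:1]=[CH:4]/O.N[CH:8]=[O:6]`

The groups on the reacting atoms can be read straight off the drawing: formimidic acid carries a hydroxyl group on C4 and a hydrogen on N1, and formamide carries an amino group on C8, the carbon that holds the carbonyl oxygen O6: `[H]/[N:1]=[CH:4]/O.N[CH:8]=[O:6]>>N[CH:8]1[O:6][CH:4](O)[NH:1]1`. The class of this step gathers steps that start from two molecules, drawn from a public data set and recomputed at one level, in each of which, as here, a carbon-nitrogen bond forms, a carbon-oxygen bond forms, a carbon-nitrogen double bond becomes a single bond and a carbon-oxygen double bond becomes a single bond. The sorting looks at the changing bonds and at which of them share an atom, at nothing beyond in the molecules; the members hold up to 9 non-hydrogen atoms.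

Formimidic acid is a one-carbon molecule: C4 also carries a hydrogen and is double-bonded to N1. Formamide is a one-carbon molecule as well: C8 also carries a hydrogen and is double-bonded to O6. Each molecule brings one double bond to the step. N1 of formimidic acid bonds to C8 of formamide, and C8-N1 forms. O6 of formamide bonds to C4 of formimidic acid, and O6-C4 forms. In the same step C8-O6 drops to a single bond and C4-N1 drops to a single bond. At the saddle point the reacting atoms form a ring of four atoms. The product is drawn with a new four-membered ring of two carbons, one nitrogen and one oxygen. In it C4 bears the hydroxyl group and a hydrogen, C8 bears the amino group and a hydrogen, N1 bears one hydrogen, and O6 bears only its two ring bonds.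

Measured from the separated molecules, the two barriers share one level, B3LYP-D3(BJ)/def2-SVP in the gas phase, which also gave geometries and harmonic frequencies; in this class two molecules meet at the saddle point. Vibrations keep half a quantum each even at absolute zero: the zero-point energy; its change on the way to the saddle point goes into the barrier. A correction of +1.3 kcal/mol leads from this step's barrier of 45.9 kcal/mol in electronic energy to 47.2 kcal/mol with zero-point energy. +1.6 kcal/mol is the median correction over 46 of the class's steps, and +0.9 kcal/mol to +2.3 kcal/mol holds four in five of them; the step told here lies inside that range. To estimate a further step of this class, add 1.6 kcal/mol to its electronic barrier and expect to be within 0.7 kcal/mol, as for at least four in five counted steps. Tried on this step: 45.9 kcal/mol and 1.6 kcal/mol add up to 47.5 kcal/mol; the calculation gives 47.2 kcal/mol: 0.3 kcal/mol off, inside the margin.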